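I start with what is drawn. One molecule is `O=C1CC[N+:6](=[CH2:9])[N-:5]1`. It has a five-membered ring with two adjacent nitrogens. N5 carries a formal negative charge and is bonded to the carbonyl carbon. N6 carries a formal positive charge and holds C9, a methylene group, through a double bond. The other two ring carbons are plain methylene groups between the carbonyl carbon and N6. The second molecule is `C1COC([C:3]#[CH:1])O1`. That is a terminal alkyne. C1 carries a hydrogen. C3 carries a five-membered ring with two oxygen atoms, attached through the carbon between those oxygens.

Now the reacting ends. C9 and N5 are the two ends of the ring molecule. C1 and C3 are the two ends of the triple bond. Each end needs a partner, and I count two ways to pair them.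

One way is the substituted carbon at nitrogen path, `O=C1CC[N+:6](=[CH2:9])[N-:5]1.C1COC([C:3]#[CH:1])O1>>O=C1CC[N:6]2[CH2:9][CH:1]=[C:3](C3OCCO3)[N:5]12`. Here C9-C1 forms and N5-C3 forms, giving `O=C1CCN2CC=C(C3OCCO3)N12`. The other way is the substituted carbon at carbon path, `O=C1CC[N+:6](=[CH2:9])[N-:5]1.C1COC([C:3]#[CH:1])O1>>O=C1CC[N:6]2[CH2:9][C:3](C3OCCO3)=[CH:1][N:5]12`. Here C9-C3 forms and N5-C1 forms, giving `O=C1CC[N:6]2[CH2:9][C:3](C3OCCO3)=[CH:1][N:5]12`. On both paths C9-N6 drops to a single bond and C1-C3 drops to a double bond. I fix the difference in my mind: C3, with its oxygen ring, ends on N5 in one product and on C9 in the other. The carbonyl group stays untouched in both drawings, and N5 and N6 end up shared by two rings.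

Which pairing should cost less? The forecaster reasoned that C9 would be the electrophilic site of the ring molecule. It reasoned that the unsubstituted C1 would be the more nucleophilic and more exposed end of the alkyne. It thought that joining C9 to C1 would give the better frontier match. It argued that N5 would then bond to C3 as the carbon best able to carry a developing positive charge. It pictured the rival pairing as setting the substituted carbon against the demanding iminium site. The forecaster expected that the substituted carbon at nitrogen path would have the lower barrier.

Unless something else is named, barriers are counted from the complex of the two partners and given in electronic energy, in the gas phase, at ωB97M-V/def2-TZVP//B3LYP-D3(BJ)/def2-SVP. The blind forecast that the substituted carbon at nitrogen path would have the lower barrier does not hold: the barrier in electronic energy above the complex of the two partners at ωB97M-V/def2-TZVP//B3LYP-D3(BJ)/def2-SVP in the gas phase on the substituted carbon at nitrogen path, 15.6 kcal/mol, and that on the substituted carbon at carbon path, 15.3 kcal/mol, are about the same.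

I go to the saddle points next, one pairing at a time. I begin with the two new bonds that join C9 to C1 and N5 to C3. The calculation places C9-C1 at 2.16 Å and N5-C3 at 2.33 Å at the transition state of the substituted carbon at nitrogen path. Now the other pairing, with its new bonds between C9 and C3 and between N5 and C1. The optimised structure has C9-C3 at 2.20 Å and N5-C1 at 2.23 Å at the transition state of the substituted carbon at carbon path.

Distances are one measure, and I want a second one. I turn to bond orders, and by bond order is meant the Wiberg bond order in the IAO basis, at B3LYP-D3(BJ)/def2-SVP. How far have the forming bonds come on each path? The mean share of their change in bond order that the two forming bonds have made at the transition state of the substituted carbon at nitrogen path, 28%, and that at the transition state of the substituted carbon at carbon path, 28%, are about the same. I note that and ask about the synchronicity. The synchronicity at the transition state of the substituted carbon at nitrogen path, 0.77, is smaller than that at the transition state of the substituted carbon at carbon path, 0.88. Where on the path do these saddle points stand? The transition state is early in both paths.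

Now I set the two barriers side by side and commit. Placed next to each other, the barrier in electronic energy above the complex of the two partners at ωB97M-V/def2-TZVP//B3LYP-D3(BJ)/def2-SVP in the gas phase of the substituted carbon at carbon path and that of the substituted carbon at nitrogen path lie 0.3 kcal/mol apart, which counts as about the same. The substituted carbon at carbon path and the substituted carbon at nitrogen path lie too close to name a winner.

Then I look past the saddle points. Each path closes a new ring through N5, N6, C9, C1 and C3. What about the product ends? The reaction energy in electronic energy between the minima at the two ends of the path at ωB97M-V/def2-TZVP//B3LYP-D3(BJ)/def2-SVP in the gas phase on the substituted carbon at nitrogen path, -52.1 kcal/mol, is higher than that on the substituted carbon at carbon path, -53.9 kcal/mol.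

One more reading remains, at the level of the geometries themselves. For the first pairing the calculation holds a barrier on the substituted carbon at nitrogen path of 13.0 kcal/mol in electronic energy above the complex of the two partners at B3LYP-D3(BJ)/def2-SVP in the gas phase. Beside it stands a barrier on the substituted carbon at carbon path of 13.2 kcal/mol in electronic energy above the complex of the two partners at B3LYP-D3(BJ)/def2-SVP in the gas phase.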